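In the azide `C=C[N:5]=[N+:1]=[N-:8]` a vinyl group sits on N5, one end of the nitrogen chain through N1, and the other end, N8, bears no substituent. In the open-chain enone `CCC(=O)/[CH:4]=[CH:7]/C` the double bond C4-C7 is drawn trans; C4 bears the carbonyl carbon of a propanoyl group, and C7 bears a methyl group. The right-hand side is a single molecule, `C=C[N:5]1[N:1]=[N:8][C@H:7](C)[C@H:4]1C(=O)CC`. As drawn, from left to right, this step is a 1,3-dipolar cycloaddition of an azide to an alkene.

On the product side two bonds are new: N5-C4 joins the vinyl-bearing nitrogen to the carbon that bears the carbonyl group, and N8-C7 joins the unsubstituted end of the azide to the carbon that bears the methyl group. C4-C7 drops to a single bond, and N5-N1 drops to a single bond. The atoms N5, N1, N8, C7 and C4 make up a five-membered ring in which N1 and N8 are joined by a double bond. The azide is drawn with a positive formal charge on N1 and a negative one on N8, whereas the product carries no formal charge. In the ring the carbonyl group stands on the carbon next to N5, and the methyl group on the carbon next to N8. C4 and C7 each keep one hydrogen and are drawn as stereocentres with defined configurations.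

For both reaction energies the reactant side's energy is taken off the product side's: a difference between the separate, relaxed molecules of the two sides; geometries, harmonic frequencies and energies are all computed at B3LYP-D3(BJ)/def2-SVP in the gas phase; throughout this class two molecules become one; 298.15 K, every species an ideal gas at 1 atm. For this step the calculation gives a reaction energy of -28.4 kcal/mol in electronic energy and of -11.2 kcal/mol in free energy: its correction is +17.2 kcal/mol. By itself the entropy term is +14.4 kcal/mol: of two molecules' translation and rotation only one molecule's is left in the product; the rest of the correction, +2.8 kcal/mol, is zero-point energy and thermal enthalpy. Over 22,021 computed steps of every class in which two molecules become one (up to 28 non-hydrogen atoms), the median correction is +18.1 kcal/mol, four in five from +16.1 kcal/mol to +19.7 kcal/mol; so a step of no known class is estimated by its electronic reaction energy plus 18.1 kcal/mol, with 2.0 kcal/mol as the margin. That count is mostly of cycloadditions, though, and a whole class of any kind can lie outside its margin, often at about 15 kcal/mol. Within the class, over 636 counted steps, the correction has its median at +17.5 kcal/mol; +16.6 kcal/mol to +18.5 kcal/mol holds four of five; the step told here stands inside that range. With the class known, add 17.5 kcal/mol to a further step's electronic reaction energy to get the one in free energy, with a margin of 1.0 kcal/mol, that range's farthest reach from its median; neither margin says how accurate a reaction energy is at this level: each measures the spread of the correction. For this step the coarser estimate is -10.3 kcal/mol, the computed value -11.2 kcal/mol: 0.9 kcal/mol away, inside the coarser rule's margin of 2.0 kcal/mol. The class's rule on this step: -28.4 kcal/mol plus 17.5 kcal/mol gives -10.9 kcal/mol, 0.3 kcal/mol from the computed -11.2 kcal/mol, inside the class's margin of 1.0 kcal/mol; the nearer estimate is the class's.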